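`C[C:8]1=[CH:7][CH2:10][CH2:9][CH:11]=[C:5]1C=O.Cl[C:4]#[CH:1]`

Notes to self: one saddle point, several barriers. Start with the drawing. The six-membered ring of the first molecule carries a methyl group on C8 and a formyl group on the neighbouring C5. C8 is double-bonded to C7, and C5 to C11. Between C7 and C11 lie the two saturated ring carbons: C10 holds H10, and C9 holds H9. The second molecule is a small alkyne with a chlorine on C4 and a hydrogen on C1. The reaction as drawn: `C[C:8]1=[CH:7][CH2:10][CH2:9][CH:11]=[C:5]1C=O.Cl[C:4]#[CH:1]>>C[c:8]1[cH:7][cH:10][cH:9][cH:11][c:5]1C=O.Cl[CH:4]=[CH2:1]`.

The step drawn here, read from left to right, is a transfer of two hydrogens from a cyclohexadiene to an alkyne, drawn as one step.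

Reading across the arrow, two bonds form and two break. H10-C1 forms and H9-C4 forms, while H10-C10 breaks and C9-H9 breaks. C4, the carbon with the chlorine, takes H9, and C1 takes H10. C10-C9 gains double-bond character, and the ring ends as a benzene ring with its methyl and formyl groups in place. C1-C4 goes from a triple bond to a double bond.

Open questions for this saddle point: how high is it, and counted from what zero? How far does the number move when the level of theory changes on the same geometries? Does a continuum solvent move it at all?

First the convention: energies are given in electronic energy at ωB97M-V/def2-TZVP//B3LYP-D3(BJ)/def2-SVP in the gas phase and a barrier is counted from the separated molecules, unless something else is named. The calculation finds a 34.6 kcal/mol barrier in electronic energy above the separated molecules at ωB97M-V/def2-TZVP//B3LYP-D3(BJ)/def2-SVP in the gas phase. Start the count at the complex instead, and the same saddle point carries a 36.4 kcal/mol barrier in electronic energy above the complex of the two partners at ωB97M-V/def2-TZVP//B3LYP-D3(BJ)/def2-SVP in the gas phase. How far apart do the two zeros lie at the level of the geometries?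

Counted from the complex of the two partners the barrier in electronic energy at B3LYP-D3(BJ)/def2-SVP in the gas phase is 3.1 kcal/mol higher than counted from the separated molecules. The depth of the complex is no sharp number here: in a double-zeta basis close partners borrow each other's basis functions, and that lowers both the complex and the transition state by a few kcal/mol against the separated molecules.

Now the level of theory, with every structure kept as it is. One set of structures, the saddle point and the minima on both sides as optimised at B3LYP-D3(BJ)/def2-SVP, gives a barrier in electronic energy above the separated molecules in the gas phase of 23.8 kcal/mol at B3LYP-D3(BJ)/def2-SVP, 33.2 kcal/mol at M06-2X/6-311+G(d,p), 34.7 kcal/mol at M06-2X/def2-TZVP, 31.3 kcal/mol at ωB97X-D/6-311+G(d,p) and 34.6 kcal/mol at ωB97M-V/def2-TZVP. Then the shifts, one at a time. With B3LYP-D3(BJ)/def2-SVP as the reference, M06-2X/6-311+G(d,p)//B3LYP-D3(BJ)/def2-SVP gives a barrier, counted from the separated molecules, that is 9.4 kcal/mol higher, in electronic energy in the gas phase. Same functional, other basis set: with B3LYP-D3(BJ)/def2-SVP as the reference, M06-2X/def2-TZVP//B3LYP-D3(BJ)/def2-SVP gives a barrier, counted from the separated molecules, that is 10.9 kcal/mol higher, in electronic energy in the gas phase. For the remaining functional, with B3LYP-D3(BJ)/def2-SVP as the reference, ωB97X-D/6-311+G(d,p)//B3LYP-D3(BJ)/def2-SVP gives a barrier, counted from the separated molecules, that is 7.5 kcal/mol higher, in electronic energy in the gas phase.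

Last, the continuum models, first one solvent. The barrier, counted from the separated molecules, moves by 0.2 kcal/mol on the way from the gas phase into a conductor-like polarizable continuum model of acetonitrile, at B3LYP-D3(BJ)/def2-SVP, in electronic energy: the two values count as about the same; the barrier, counted from the separated molecules, moves by 0.2 kcal/mol on the way from the gas phase into the SMD (solvation model based on density) continuum model of acetonitrile, at B3LYP-D3(BJ)/def2-SVP, in electronic energy: the two values count as about the same. Then the second solvent: the barrier, counted from the separated molecules, moves by 0.1 kcal/mol on the way from the gas phase into a conductor-like polarizable continuum model of toluene, at B3LYP-D3(BJ)/def2-SVP, in electronic energy: the two values count as about the same; the barrier, counted from the separated molecules, moves by 0.0 kcal/mol on the way from the gas phase into the SMD (solvation model based on density) continuum model of toluene, at B3LYP-D3(BJ)/def2-SVP, in electronic energy: the two values count as about the same.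

Where does the step lead? The step has a reaction energy of -58.2 kcal/mol in electronic energy between the minima at the two ends of the path at ωB97M-V/def2-TZVP//B3LYP-D3(BJ)/def2-SVP in the gas phase. The step shows a reaction energy of -63.1 kcal/mol in electronic energy between the minima at the two ends of the path at B3LYP-D3(BJ)/def2-SVP in the gas phase.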